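Which bonds change in the step `CN(C)[C:6]([O:1][CH2:7][C:4](c1ccco1)=[CH2:9])=[S:8]>>CN(C)[C:6](=[O:1])[S:8][CH2:9][C:4](c1ccco1)=[CH2:7]`, and what does its barrier say for a next step of its class? S8-C9 has to be made and O1-C7 has to be broken. As drawn, from left to right, this step is a concerted [3,3] rearrangement of an O-allylic thiono compound to the S-allylic thiolo compound. In the reactant, C6 carries S8 by a double bond, O1 by a single bond, and a dimethylamino group. O1 carries the methylene carbon C7, which is bonded to C4. C4 bears a furan ring, joined through the ring carbon next to the ring oxygen, and a double bond to the terminal methylene carbon C9. S8 and C9 stand at the two ends of the atom chain S8, C6, O1, C7, C4, C9. At the saddle point these reacting atoms form a ring of six atoms, in the chair shape. C6-O1 rises to a double bond and S8-C6 drops to a single bond. C7-C4 rises to a double bond and C4-C9 drops to a single bond. In the product, C6 bears a carbonyl oxygen, C9 is a methylene carbon on sulfur, and C7 is the terminal methylene carbon. Both barriers are electronic energies in the gas phase, counted from the reactant at its lowest located minimum, on geometries from B3LYP-D3(BJ)/def2-SVP. This step's barrier is 29.0 kcal/mol at B3LYP-D3(BJ)/def2-SVP and 27.6 kcal/mol at B3LYP-D3(BJ)/def2-TZVP: it moves by -1.4 kcal/mol. For that change the class's median is -1.4 kcal/mol over 201 steps computed alike; eight of ten lie between -2.1 kcal/mol and -0.8 kcal/mol; this step lies inside that span. Take the barrier at B3LYP-D3(BJ)/def2-SVP of a next step computed alike and add the median of its class; the barrier at B3LYP-D3(BJ)/def2-TZVP should lie within 0.7 kcal/mol of that: in the class itself that held for eight of ten or more of the steps. Left as it stands, this step's 29.0 kcal/mol at B3LYP-D3(BJ)/def2-SVP lies 1.4 kcal/mol from its barrier at B3LYP-D3(BJ)/def2-TZVP; adding the median gives 27.6 kcal/mol and leaves 0.0 kcal/mol: within the allowance. This step is one of the 201 steps counted.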